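Start with the atoms that react in `Fc1cc(F)cc([C:4]#[CH:1])c1.C[B:3](C)[Cl:7]>>C[B:3](C)/[CH:1]=[C:4](/c1cc(F)cc(F)c1)[Cl:7]`. C1 is the end of the triple bond and carries one hydrogen. C4, the other carbon of that triple bond, carries a phenyl ring with a fluorine on both positions meta to the alkyne. B3 carries two methyl groups and Cl7.

In the drawn product, B3 stands on C1 and Cl7 stands on C4, and a double bond joins these two carbons. The bond C1-B3 forms, C4-Cl7 forms, and B3-Cl7 breaks. The methyl groups stay on boron, and the ring stays on its carbon with both fluorines in place.

As drawn, from left to right, this step is a haloboration of an alkyne, boron and the halogen adding to one side over four centres.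

The saddle point and the minima on both sides were optimised at B3LYP-D3(BJ)/def2-SVP, and every other level in this text is a single point on those geometries. The setting, unless another is named: electronic energy, B3LYP-D3(BJ)/def2-SVP, the gas phase, with a barrier measured from the separated molecules.

Two questions are open. What happens to the barrier of this one saddle point at each other level? And how high is it at each of them?

Take the shifts, beginning with two levels that share a functional and differ in basis set. Going from B3LYP-D3(BJ)/def2-SVP to M06-2X/6-311+G(d,p)//B3LYP-D3(BJ)/def2-SVP, in electronic energy in the gas phase, raises the barrier, counted from the separated molecules, by 6.9 kcal/mol. Going from B3LYP-D3(BJ)/def2-SVP to M06-2X/def2-TZVP//B3LYP-D3(BJ)/def2-SVP, in electronic energy in the gas phase, raises the barrier, counted from the separated molecules, by 7.8 kcal/mol. The next level has the same basis set as the geometry's own. Going from B3LYP-D3(BJ)/def2-SVP to PBE0-D3(BJ)/def2-SVP//B3LYP-D3(BJ)/def2-SVP, in electronic energy in the gas phase, lowers the barrier, counted from the separated molecules, by 2.4 kcal/mol. One functional remains, on a triple-zeta basis set. Going from B3LYP-D3(BJ)/def2-SVP to ωB97M-V/def2-TZVP//B3LYP-D3(BJ)/def2-SVP, in electronic energy in the gas phase, raises the barrier, counted from the separated molecules, by 4.4 kcal/mol.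

That settles the shifts, and the barriers themselves come next. In the same order of levels, with the geometry's own level at the head, the barrier in electronic energy above the separated molecules in the gas phase, always with the saddle point and the minima on both sides as optimised at B3LYP-D3(BJ)/def2-SVP, comes to 13.0 kcal/mol at B3LYP-D3(BJ)/def2-SVP, 19.9 kcal/mol at M06-2X/6-311+G(d,p), 20.8 kcal/mol at M06-2X/def2-TZVP, 10.6 kcal/mol at PBE0-D3(BJ)/def2-SVP and 17.4 kcal/mol at ωB97M-V/def2-TZVP.

One question remains: what separates the two ends of the step, the alkyne and the boron compound on one side and the chlorinated alkenyl borane on the other?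

The geometry's own level gives a -14.8 kcal/mol reaction energy at B3LYP-D3(BJ)/def2-SVP in the gas phase, in electronic energy, between the separate, relaxed molecules of the two sides. The next single point gives a -10.0 kcal/mol reaction energy at M06-2X/6-311+G(d,p)//B3LYP-D3(BJ)/def2-SVP in the gas phase, in electronic energy, between the separate, relaxed molecules of the two sides. Its partner in functional gives a -10.0 kcal/mol reaction energy at M06-2X/def2-TZVP//B3LYP-D3(BJ)/def2-SVP in the gas phase, in electronic energy, between the separate, relaxed molecules of the two sides. Then comes a -18.1 kcal/mol reaction energy at PBE0-D3(BJ)/def2-SVP//B3LYP-D3(BJ)/def2-SVP in the gas phase, in electronic energy, between the separate, relaxed molecules of the two sides. The series closes with a -11.3 kcal/mol reaction energy at ωB97M-V/def2-TZVP//B3LYP-D3(BJ)/def2-SVP in the gas phase, in electronic energy, between the separate, relaxed molecules of the two sides.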